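`C[Si](C)(C)C[C:7]1=[CH:6][C:9](=O)[C@H:3]1C`

The bonds at issue are C9-C3, C7-C3, C6-C7 and C9-C6, in the step `C[Si](C)(C)C[C:7]1=[CH:6][C:9](=O)[C@H:3]1C>>C[Si](C)(C)C/[C:7](=[CH:3]\C)[CH:6]=[C:9]=O`. Read the two sides against each other. C9-C3 breaks, and the ring opens. C7-C3 rises to a double bond. C6-C7 drops to a single bond. C9-C6 rises to a double bond, and C9 then carries double bonds to C6 and to its oxygen.

The reactant `C[C@@H:3]1[C:9](=O)[CH:6]=[C:7]1C[Si](C)(C)C` is a four-membered ring that holds a ketone carbonyl, one ring double bond, a ring carbon bearing a methyl group and a ring carbon bearing the trimethylsilylmethyl group. In the open-chain product `C/[CH:3]=[C:7](/[CH:6]=[C:9]=O)C[Si](C)(C)C`, C7 keeps the trimethylsilylmethyl group and C3 keeps its methyl group.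

As drawn, from left to right, this step is an electrocyclic ring opening of a cyclobutenone to a vinylketene.

How high is the saddle point between these two structures? From which point on the reactant side is that height counted? How does the figure move when the level of theory changes on unchanged geometries? And where does the step end, in energy, relative to where it began?

What follows is electronic energy at ωB97M-V/def2-TZVP on geometries from B3LYP-D3(BJ)/def2-SVP in the gas phase wherever nothing else is named, with each barrier counted from the reactant at its lowest located minimum. In the calculation the step faces a 28.3 kcal/mol barrier in electronic energy above the reactant at its lowest located minimum at ωB97M-V/def2-TZVP//B3LYP-D3(BJ)/def2-SVP in the gas phase.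

That figure is one way of quoting the saddle point. A barrier is a difference, and its value hangs on the zero chosen. The reactant side holds one molecule, so no complex of two partners enters the count. The path traced from the saddle point ends on the reactant side in a minimum of its own, which is a starting point in its own right. Counted from there, the same saddle point carries a 27.4 kcal/mol barrier in electronic energy above the minimum at the reactant end of the path at ωB97M-V/def2-TZVP//B3LYP-D3(BJ)/def2-SVP in the gas phase.

Next comes the level of theory, with the structures held as they are. One set of structures, the saddle point and the minima on both sides as optimised at B3LYP-D3(BJ)/def2-SVP, gives a barrier in electronic energy above the reactant at its lowest located minimum in the gas phase of 25.1 kcal/mol at B3LYP-D3(BJ)/def2-SVP, 28.7 kcal/mol at M06-2X/6-31G(d), 26.9 kcal/mol at PBE0-D3(BJ)/def2-TZVP, 29.8 kcal/mol at ωB97X-D/def2-SVP and 28.3 kcal/mol at ωB97M-V/def2-TZVP. Each other level can also be set against the level of the geometries, one at a time. From B3LYP-D3(BJ)/def2-SVP to PBE0-D3(BJ)/def2-TZVP//B3LYP-D3(BJ)/def2-SVP the barrier, counted from the reactant at its lowest located minimum, rises by 1.8 kcal/mol; both barriers are in electronic energy in the gas phase. Likewise, from B3LYP-D3(BJ)/def2-SVP to M06-2X/6-31G(d)//B3LYP-D3(BJ)/def2-SVP the barrier, counted from the reactant at its lowest located minimum, rises by 3.6 kcal/mol; both barriers are in electronic energy in the gas phase. In the same comparison, from B3LYP-D3(BJ)/def2-SVP to ωB97X-D/def2-SVP//B3LYP-D3(BJ)/def2-SVP the barrier, counted from the reactant at its lowest located minimum, rises by 4.7 kcal/mol; both barriers are in electronic energy in the gas phase.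

That leaves the product end of the path. The step shows a reaction energy of 0.9 kcal/mol in electronic energy between the minima at the two ends of the path at B3LYP-D3(BJ)/def2-SVP in the gas phase. The step has a reaction energy of 2.8 kcal/mol in electronic energy between the minima at the two ends of the path at ωB97M-V/def2-TZVP//B3LYP-D3(BJ)/def2-SVP in the gas phase.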